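All four paths start from one pair of molecules, the diene `C/[CH:8]=[CH:4]/[CH:1]=[CH:5]/Cl` and the aldehyde `[O:6]=[CH:3]Cc1cc(F)cc(F)c1`. The diene carries a methyl group on one end and a chlorine atom on the other; the aldehyde carries a methylene link to a ring with two fluorine atoms. In every path the two ends of the diene, C8 and C5, bond to the two atoms of the aldehyde's carbonyl group, C3 and O6, and a six-membered ring with one oxygen atom closes. C3-O6 drops to a single bond in each path. C8-C4 and C1-C5 drop to single bonds, and C4-C1 rises to a double bond, so the new ring holds one carbon-carbon double bond, between C4 and C1.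

The fork has two parts. One is which end of the diene meets which atom of the aldehyde. In path 1, drawn as `C/[CH:8]=[CH:4]/[CH:1]=[CH:5]/Cl.Fc1cc(F)cc(C[CH:3]=[O:6])c1>>C[C@H:8]1[CH:4]=[CH:1][C@@H:5](Cl)[O:6][C@H:3]1Cc1cc(F)cc(F)c1`, C8-C3 forms and C5-O6 forms, and the chlorine-bearing carbon ends up bonded to oxygen. Path 2 makes the same two bonds. In path 3, drawn as `C/[CH:8]=[CH:4]/[CH:1]=[CH:5]/Cl.Fc1cc(F)cc(C[CH:3]=[O:6])c1>>C[C@H:8]1[CH:4]=[CH:1][C@@H:5](Cl)[C@@H:3](Cc2cc(F)cc(F)c2)[O:6]1`, C5-C3 forms and C8-O6 forms, and the methyl-bearing carbon ends up bonded to oxygen. Path 4 makes those same two bonds. The other part is the name of the transition state. The reacting atoms form a ring of six atoms throughout, endo in paths 1 and 3, exo in paths 2 and 4. The products carry the difference: path 2 gives `C[C@H:8]1[CH:4]=[CH:1][C@@H:5](Cl)[O:6][C@@H:3]1Cc1cc(F)cc(F)c1`, with the configuration at C3 opposite to that of path 1, and path 4 gives `C[C@@H:8]1[CH:4]=[CH:1][C@H:5](Cl)[C@@H:3](Cc2cc(F)cc(F)c2)[O:6]1`, with C8 and C5 inverted relative to the product of path 3 and C3 unchanged.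

Two questions stand open. How far have the new bonds come at each transition state? And how high is each barrier?

For the progress of a bond, the bond orders are of Wiberg's kind, in the IAO basis, at B3LYP-D3(BJ)/def2-SVP. Path 1 reaches a saddle point with C8-C3 at 1.96 Å and C5-O6 at 2.08 Å at the transition state of path 1. In that structure C8-C3 has covered 53% of the way to its product bond order, and C5-O6 has covered 30% of the way to its product bond order. Path 2, the exo partner, shows C8-C3 at 2.04 Å and C5-O6 at 2.01 Å at the transition state of path 2. Here C8-C3 has covered 49% of the way to its product bond order, and C5-O6 has covered 34% of the way to its product bond order.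

The other pairing comes next. The optimised structure of path 3 has C5-C3 at 2.02 Å and C8-O6 at 2.06 Å at the transition state of path 3. In this saddle point C5-C3 has covered 50% of the way to its product bond order, and C8-O6 has covered 35% of the way to its product bond order. Path 4, its exo partner, shows C5-C3 at 2.06 Å and C8-O6 at 2.03 Å at the transition state of path 4. There C5-C3 has covered 47% of the way to its product bond order, and C8-O6 has covered 36% of the way to its product bond order.

Now the energies. The level is ωB97M-V/def2-TZVP//B3LYP-D3(BJ)/def2-SVP in the gas phase, the energies are given in electronic energy and a barrier is counted from the separated molecules, unless something else is named. For the four saddle points, in rising order of the barrier in electronic energy above the separated molecules at ωB97M-V/def2-TZVP//B3LYP-D3(BJ)/def2-SVP in the gas phase: path 3, 19.0 kcal/mol, and path 4, 19.8 kcal/mol, about the same; path 1, 21.9 kcal/mol; path 2, 23.7 kcal/mol. Within the pairing that forms C5-C3, the barrier in electronic energy above the separated molecules at ωB97M-V/def2-TZVP//B3LYP-D3(BJ)/def2-SVP in the gas phase of path 4 and that of path 3 lie 0.8 kcal/mol apart, which counts as about the same. Path 3 and path 4 lie too close to name a winner. Across the two pairings, the barrier in electronic energy above the separated molecules at ωB97M-V/def2-TZVP//B3LYP-D3(BJ)/def2-SVP in the gas phase of path 1 lies 2.9 kcal/mol above that of path 3, and the barrier in electronic energy above the separated molecules at ωB97M-V/def2-TZVP//B3LYP-D3(BJ)/def2-SVP in the gas phase of path 2 lies 4.7 kcal/mol above that of path 3.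

Where do the four saddle points stand on their paths? In the calculation, the transition state is central in all four paths. And the two new bonds within paths 1 and 2? C8-C3 is further along than C5-O6 at the transition state of path 1, and at the transition state of path 2, C8-C3 is further along than C5-O6.

Now the products. For the four ring compounds, in rising order of the reaction energy in electronic energy between the separate, relaxed molecules of the two sides at ωB97M-V/def2-TZVP//B3LYP-D3(BJ)/def2-SVP in the gas phase: path 2, -32.9 kcal/mol; path 4, -31.1 kcal/mol, and path 3, -31.0 kcal/mol, about the same; path 1, -28.0 kcal/mol. Does the reaction energy go along with the barrier here?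

Among the four paths, in three of the five pairs that differ in both, the lower barrier in electronic energy above the separated molecules at ωB97M-V/def2-TZVP//B3LYP-D3(BJ)/def2-SVP in the gas phase goes with the higher reaction energy between the separate, relaxed molecules of the two sides, in the other two with the lower: the two do not go one way together.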